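Which bonds have to be made and broken in `COCc1ccccc1-[c:8]1[n:5][n:9][n:4](C)[n:3]1>>COCc1ccccc1[C:8]#[N+:3][N-:4]C.[N:5]#[N:9]`? C8-N5 and N4-N9 break, and no pair of atoms gets a new connection.

The step drawn here, read from left to right, is a loss of dinitrogen from a 2-substituted tetrazole to a nitrile imine.

What are you looking at on the left? `COCc1ccccc1-[c:8]1[n:5][n:9][n:4](C)[n:3]1` holds a five-membered ring of one carbon and four nitrogens, and you walk it as C8, N5, N9, N4, N3 and back to C8. What sits on those ring atoms? C8 carries a benzene ring, and the next carbon of that benzene ring bears a methoxymethyl group. N4 carries a methyl group. N5, N9 and N3 carry no substituent at all, and no atom of the reactant has a formal charge.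

What do the two broken bonds do to the ring? They cut it into two fragments. One fragment holds N5 and N9, and it departs as `N#N`, with a triple bond drawn between these two atoms. The other fragment holds C8, N3 and N4, and it is `C[N-:4][N+:3]#[C:8]c1ccccc1COC`, an open chain with the benzene ring at one end and the methyl group at the other. How is that chain drawn? C8-N3 is a triple bond, and N3 is joined to N4 by a single bond. Where are the charges? N3 bears a formal plus charge and N4 a formal minus charge.

Barriers are heights above the reactant at its lowest located minimum; every barrier here is an electronic energy at B3LYP-D3(BJ)/def2-SVP; no structure was relaxed in a solvent model: each such model acts on the gas-phase geometries as they are.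

The barrier of this step is 43.8 kcal/mol in the gas phase, 45.9 kcal/mol in a conductor-like polarizable continuum model of acetonitrile, a shift of +2.1 kcal/mol with the change of medium.

With 274 steps of this class counted, a median shift of +3.0 kcal/mol is found, and a span of +1.0 kcal/mol to +3.6 kcal/mol for eight of ten; this step, itself counted, lies within that span.

For a further step that belongs to this class, the class's rule gives that step's barrier in the conductor-like model of acetonitrile as the one in the gas phase plus 3.0 kcal/mol, the margin being 2.0 kcal/mol, the farthest that the span runs from its median; the margin speaks of the shift alone and leaves open whether the continuum model is right; more than half of the median shift is margin here (2.0 kcal/mol of 3.0 kcal/mol): the direction carries to a further step, the size much less so.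

Taking this step as the case, 43.8 kcal/mol plus 3.0 kcal/mol is 46.8 kcal/mol; in the conductor-like model of acetonitrile the calculation finds 45.9 kcal/mol, a distance of 0.9 kcal/mol, inside the margin; had nothing been added, 2.1 kcal/mol would lie between the two.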